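Look at the reactant, `CS(=O)(=O)[c:3]1[cH:1][cH:8][c:12]([O:13][CH2:6][CH:11]=[CH2:2])[cH:10][cH:9]1`, and read off what sits where. You have a benzene ring. C12 carries the ether oxygen O13, and O13 carries an allyl chain running C6, C11, C2. Across the ring, C3 carries the methylsulfonyl group. C8 is the ring carbon next to C12, and it bears a hydrogen. Now compare with the product, `CS(=O)(=O)[C:3]1=[CH:1][C@H:8]([CH2:2][CH:11]=[CH2:6])[C:12](=[O:13])[CH:10]=[CH:9]1`. The allyl chain hangs on C8, attached through C2, and O13 is a carbonyl oxygen on C12. So C8-C2 forms and O13-C6 breaks. C12-O13 rises to a double bond, and so does C6-C11, while C11-C2 drops to a single bond. Which atoms make up the ring at the transition state? O13, C6, C11, C2, C8 and C12, six atoms, in a chair.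

What would you say with nothing but these drawings? A forecaster tried exactly that. It reasoned that both bond changes would happen in one event through a single transition state, so the path should show one stage. The forecaster thought the ether bond to be weak and polarised toward oxygen, and it reasoned that the new bond has to be made to a ring carbon reluctant to give up its place in the benzene ring. It therefore expected O13-C6 to change before C8-C2. The forecaster argued that the sulfonyl group would steady negative character growing on oxygen, which it thought would mildly help the cleavage. The forecaster judged the dienone to lie above the ether in energy, so the transition state should come late. For the barrier, it expected a value in the usual range of such rearrangements, somewhat raised by what the ring gives up.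

Now walk the path. Two conventions before we start: by bond order is meant the Wiberg bond order in the IAO basis, and energies are given in electronic energy at B3LYP-D3(BJ)/def2-SVP in the gas phase, unless something else is named, and a barrier is counted from the minimum at the reactant end of the path.

Where do the two key bonds stand at the start of the stretch? Keep your eye on the gap from C2 to C8 and on the ether link. 4% into the stretch of the path in which the bonds change, the electronic energy at B3LYP-D3(BJ)/def2-SVP in the gas phase stands at 13.9 kcal/mol above the minimum at the reactant end of the path; C8-C2 is 2.62 Å long (bond order 0.05), O13-C6 is 1.52 Å long (0.85).

Next, find the top. In the calculation, the transition state comes at 55% of the stretch of the path in which the bonds change. The climb to it is a barrier in electronic energy above the minimum at the reactant end of the path at B3LYP-D3(BJ)/def2-SVP in the gas phase that comes to 34.3 kcal/mol. A second level on the same geometry gives a barrier in electronic energy above the minimum at the reactant end of the path at ωB97M-V/def2-TZVP//B3LYP-D3(BJ)/def2-SVP in the gas phase that comes to 40.1 kcal/mol. On that height, the blind forecast of 34.0 kcal/mol for the barrier in electronic energy above the minimum at the reactant end of the path at B3LYP-D3(BJ)/def2-SVP in the gas phase was 0.3 kcal/mol too low, which counts as a hit.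

And the location of the top? The blind forecast that the transition state would be late does not hold: judged by how far the bond changes have come, the transition state is central.

Which of the two bonds is further on its way there? Here at the transition state, O13-C6 is further along than C8-C2. You can pin each bond down on the path: O13-C6 reaches half of its change at 38% of the stretch of the path in which the bonds change, and C8-C2 reaches half of its change at 63% of that stretch. Now the sequence: the blind forecast that O13-C6 would change before C8-C2 along the path holds: along the path O13-C6 changes before C8-C2.

How many stages does the path have? The forecast that the path would run in one stage holds: the path has a single stage.

Finally, go to the product end and look at the same two distances again. 100% into the stretch of the path in which the bonds change, the electronic energy at B3LYP-D3(BJ)/def2-SVP in the gas phase stands at 20.0 kcal/mol above the minimum at the reactant end of the path; C8-C2 is 1.63 Å long (bond order 0.87), O13-C6 is 2.55 Å long (0.03).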